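`C=[CH:8][CH2:7]/[C:4](N)=[N:3]/C`

Four atoms carry the whole change: N3, C4, C7 and C8, and at the saddle point these reacting atoms form a ring of four. What has to happen within it? The reactant `C=[CH:8][CH2:7]/[C:4](N)=[N:3]/C` holds the vinyl carbon C8 on the methylene carbon C7, which in turn is bonded to C4, and C4 is doubly bonded to N3. In the product `C=[CH:8][N:3](C)[C:4](N)=[CH2:7]` the vinyl group stands on nitrogen. C8-N3 forms, C7-C8 breaks, C7-C4 rises to a double bond and C4-N3 drops to a single bond. The amino group on C4 and the methyl group on N3 keep their places on both sides.

So much can be read from the drawings. How high is the saddle point of such a shift? And how firmly does that height depend on the method that is asked? Before any energy means anything, its terms have to be fixed: the level is B3LYP-D3(BJ)/def2-SVP in the gas phase and the energies are given in electronic energy, unless something else is named; a barrier is counted from the minimum at the reactant end of the path. The saddle point and the minima on both sides of it were optimised there, and every other level enters as a single point on those structures.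

What, then, is the climb from the reactant minimum? Here the answer is that on the geometries optimised at B3LYP-D3(BJ)/def2-SVP, the saddle point's and those of the minima on both sides, the barrier in electronic energy above the minimum at the reactant end of the path in the gas phase comes to 63.6 kcal/mol at B3LYP-D3(BJ)/def2-SVP, 64.1 kcal/mol at B3LYP/def2-SVP and 65.8 kcal/mol at ωB97M-V/def2-TZVP.

The reaction energy is a separate question. At the geometry's own level the calculation finds a reaction energy of 4.7 kcal/mol in electronic energy between the minima at the two ends of the path at B3LYP-D3(BJ)/def2-SVP in the gas phase. With the dispersion term left out there is a reaction energy of 5.9 kcal/mol in electronic energy between the minima at the two ends of the path at B3LYP/def2-SVP//B3LYP-D3(BJ)/def2-SVP in the gas phase. The third level yields a reaction energy of 7.7 kcal/mol in electronic energy between the minima at the two ends of the path at ωB97M-V/def2-TZVP//B3LYP-D3(BJ)/def2-SVP in the gas phase.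

What remains to be known is the size of each shift in the barrier against the geometry's own level. As for the dispersion term, at B3LYP-D3(BJ)/def2-SVP, in electronic energy, the D3(BJ) dispersion term moves the barrier, counted from the minimum at the reactant end of the path, by 0.5 kcal/mol, which counts as about the same. As for the third level, going from B3LYP-D3(BJ)/def2-SVP to ωB97M-V/def2-TZVP//B3LYP-D3(BJ)/def2-SVP, in electronic energy in the gas phase, raises the barrier, counted from the minimum at the reactant end of the path, by 2.2 kcal/mol.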